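`[NH:8]=[NH:5].COc1cccc([C:9]#[CH:6])c1`

Bonds to make and break, by label. H8 moves from N8 to C6: H8-N8 breaks and H8-C6 forms. H5 moves from N5 to C9: N5-H5 breaks and H5-C9 forms. So two bonds form and two break. In the same step C6-C9 drops to a double bond, having started as a triple bond, and N8-N5, drawn as a double bond in the reactant, is the triple bond of the nitrogen product.

Now the molecules. The hydrogen carrier is `[NH:8]=[NH:5]`: two nitrogens joined by a double bond, one hydrogen on each, no other atoms. Its partner is `COc1cccc([C:9]#[CH:6])c1`, drawn here with its labels on the two reacting carbons. C6 is the terminal carbon and already carries one hydrogen of its own. C9 is the inner carbon of the triple bond, carries no hydrogen, and is attached directly to the benzene ring.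

The ring has six carbons and one further substituent, a methoxy group, placed meta to the ethynyl group, with one ring carbon between the two points of attachment. That methoxy group sits on neither reacting carbon.

The products are `COc1cccc([CH:9]=[CH2:6])c1` and `[N:8]#[N:5]`. In the first, the ethynyl group has become a vinyl group: C9 now carries the ring and the former H5, and C6 is a methylene end carrying its original hydrogen and the former H8. The ring stays attached to C9, and the methoxy group stays on its ring carbon, still meta to the side chain. The second product is plain dinitrogen, with both of its hydrogens gone to carbon.

43 reactions that we have computed ourselves make up a card of this reaction's class: each, as drawn, a diimide reduction of an alkyne, each with a path that joins its two ends; all of them pair diimide in its cis form with ethyne or another terminal alkyne. A barrier counts from the separated molecules; all energies are electronic, at ωB97M-V/def2-TZVP//B3LYP-D3(BJ)/def2-SVP in the gas phase. Eight of ten barriers of the card lie between 2.1 kcal/mol and 3.9 kcal/mol; the median is 3.4 kcal/mol. As an estimate for a member left out, the median of the others has a mean absolute error of 0.6 kcal/mol; for 95% of the members it lies within two kcal/mol. Left out in its turn, this reaction is given 3.4 kcal/mol. Its calculated barrier is 3.9 kcal/mol. Against the card's middle eight tenths this barrier lies at the span's upper edge. The estimate came out 0.5 kcal/mol too low, a miss about as large as the card's mean error of 0.6 kcal/mol. At the saddle point, for H8-C6 the card's middle eight tenths run from 1.67 Å to 1.75 Å, the card's estimate is 1.72 Å, the calculated length 1.62 Å; for H5-C9 the card's middle eight tenths run from 1.72 Å to 1.78 Å, the card's estimate is 1.75 Å, the calculated length 1.75 Å; for H8-N8 the card's middle eight tenths run from 1.11 Å to 1.13 Å, the card's estimate is 1.11 Å, the calculated length 1.14 Å; for N5-H5 the card's middle eight tenths run from 1.10 Å to 1.11 Å, the card's estimate is 1.11 Å, the calculated length 1.11 Å. Judged by how far the bond changes have come, the transition state is early.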